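`COC[C@@H:9](C)[CH2:1][O:5][CH:8]=[O:4]>>COC[C:9](C)=[CH2:1].[O:5]=[CH:8][OH:4]`

`CC(C)[C@@H:9](C)[CH2:1][O:5][CH:8]=[O:4]>>CC(C)[C:9](C)=[CH2:1].[O:5]=[CH:8][OH:4]`

Read from left to right, both reactions drawn here are of one class: each is an ester pyrolysis (syn elimination of an acid from a carboxylic or carbonic ester).

The one change between the two structures stands on C9, the carbon that loses H9: the methoxymethyl member carries a methoxymethyl group there, the isopropyl member an isopropyl group. Each reactant is a formate ester of a primary alcohol. C1 is a methylene carbon joined to O5 of the ester, O5 is joined to the formyl carbon C8, and C8 bears the carbonyl oxygen O4. C9 is bonded to C1, H9, a methyl group and the varied group. In both members H9-O4 forms, while H9-C9 and C1-O5 break; C9-C1 rises to a double bond, O5-C8 rises to a double bond, and C8-O4 drops to a single bond. The reacting atoms form a ring of six atoms at the transition state. The products are formic acid and an alkene whose methylene end is C1, with the methyl group and the varied group on C9.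

The level B3LYP-D3(BJ)/def2-SVP and the gas phase apply to every barrier here; both kinds of energy are computed on one set of geometries, optimised at B3LYP-D3(BJ)/def2-SVP, with the harmonic frequencies from there; the zero of both barriers is the reactant at its lowest located minimum; gaps of 1.0 kcal/mol or less are left uncalled; a free energy here means 298.15 K and an ideal gas at 1 atm for every molecule. In electronic energy, the methoxymethyl member has a barrier of 50.4 kcal/mol and the isopropyl member one of 49.1 kcal/mol; between the two lies a gap of 1.3 kcal/mol, the isopropyl member being the lower. The methoxymethyl member comes to a barrier of 44.6 kcal/mol in free energy, the isopropyl member to one of 43.8 kcal/mol; at 0.8 kcal/mol apart the two are too close to call. Going from electronic energy to free energy, the barrier of the methoxymethyl member moves by -5.8 kcal/mol, that of the isopropyl member by -5.3 kcal/mol; with its sign, as the isopropyl member's barrier less the methoxymethyl member's, the gap reads -1.3 kcal/mol and then -0.8 kcal/mol: a move of 0.5 kcal/mol. Taking the counted pairs of the class together, 195 pairs of 216 reactions, the sizes of the moves have these medians: 4.7 kcal/mol for a barrier, 0.5 kcal/mol for a gap; for eight of ten gaps the move is 1.1 kcal/mol or less; counted over the 136 pairs whose gap is called in electronic energy: the same order in free energy in 125, the other order in none, too close to call in 11; the count takes in this pair too. Turning to a further pair of the class, carry the gap over from electronic energy to free energy unchanged and allow 1.1 kcal/mol, which covers eight cases of ten; a barrier by itself moves by 4.7 kcal/mol in the median, at least twice as far as a gap (0.5 kcal/mol); these numbers leave aside how near the harmonic treatment comes to the truth. For this pair the gap's move is 0.5 kcal/mol: within the 1.1 kcal/mol that covers eight cases of ten; the order of the two is called in electronic energy and too close to call in free energy.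

How often such an estimate holds was counted on some computed cases of the class; for further cases it may hold less often.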